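What can you say about this barrier before anything is computed for this molecule? Begin with the drawings. The reactant is `C/[CH:8]=[C:1](/O)[C@@H:2](C)[CH:4]=O` and the product is `C[C@@H:8]([CH:4]=O)/[C:1](O)=[CH:2]/C`. Look at C4, the carbon of the aldehyde group. In the reactant it hangs on C2, the carbon next to C1, and C1 carries the hydroxyl group. In the product the same aldehyde carbon hangs on C8, the neighbour of C1 on the other side. What has to happen to the bonds? C2-C4 breaks and C4-C8 forms. In the drawings C1-C8 drops to a single bond and C2-C1 rises to a double bond. Which atoms take part at the saddle point? C1, C2, C4 and C8, a ring of four atoms.

You have now read the case, and you can look for relatives that have been treated already. What makes these reactions one class: C4-C8 forms, C2-C4 breaks, and C2-C1 and C1-C8 change their bond order; one reactant molecule; the RGD1 data set, computed anew at B3LYP-D3(BJ)/def2-SVP. Nothing else is shared by rule. The numbers of the class are counted over 55 of the reactions of this class from the RGD1 data set that we have computed anew, each with a path of our own that joins its two ends.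

Start with geometry. How long are the two bonds to C4 at those saddle points? For the forming bond the count returns a median C4-C8 length of 1.96 Å at the transition states of the class and a 10th-percentile C4-C8 length of 1.73 Å. For the breaking bond you find a median C2-C4 length of 1.94 Å, with a 10th-percentile C2-C4 length of 1.76 Å and a 90th-percentile C2-C4 length of 2.33 Å.

What does that give for our molecule? For the forming bond, the class card's estimate of 1.95 Å for C4-C8 at the transition state, made without this reaction, came out 0.05 Å too short. For the breaking bond, the class card's estimate of 1.94 Å for C2-C4 at the transition state, made without this reaction, came out 0.05 Å too short. The optimised saddle point of this reaction itself has 2.00 Å for C4-C8 and 1.99 Å for C2-C4 at the transition state. How do the two compare? In the calculation, C4-C8 at the transition state, 2.00 Å, and C2-C4, 1.99 Å, are about the same.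

You may also ask how far the two bonds have changed, and for that you need a convention: the bond orders are of Wiberg's kind, in the IAO basis, at B3LYP-D3(BJ)/def2-SVP. By that measure, at the transition state, C2-C4 and C4-C8 are about equally far along. As for the place of the saddle point on the path, this is a central transition state.

Only now do we turn to energies. One convention covers them: what follows is electronic energy at ωB97M-V/def2-TZVP on geometries from B3LYP-D3(BJ)/def2-SVP in the gas phase wherever nothing else is named, with each barrier counted from the minimum at the reactant end of the path. How high do the relatives lie? The anchor is a median barrier of the class of 66.0 kcal/mol in electronic energy above the minimum at the reactant end of the path.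

What follows for our aldehyde shift? Here the class card's estimate of 66.2 kcal/mol for the barrier in electronic energy above the minimum at the reactant end of the path at ωB97M-V/def2-TZVP//B3LYP-D3(BJ)/def2-SVP in the gas phase, made without this reaction, came out 15.7 kcal/mol too high. How good is such a number when it is tested on the counted reactions themselves? That test yields a mean absolute error of 13.1 kcal/mol for the card's own estimate of the barrier in electronic energy (the median of the other members), each member left out in turn.

And the molecule's own path, end to end? Between its two minima the calculation finds a reaction energy of -4.1 kcal/mol in electronic energy between the minima at the two ends of the path at ωB97M-V/def2-TZVP//B3LYP-D3(BJ)/def2-SVP in the gas phase. The climb to the four-atom saddle point comes out as a 50.5 kcal/mol barrier in electronic energy above the minimum at the reactant end of the path at ωB97M-V/def2-TZVP//B3LYP-D3(BJ)/def2-SVP in the gas phase.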